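In the drawn step `CC(=O)/[CH:8]=[CH:4]/[O:7][CH2:3]/[CH:2]=[CH:6]/C>>CC(=O)[C@H:8]([C@H:6](C)[CH:2]=[CH2:3])[CH:4]=[O:7]`, an acetyl group sits on C8 and a methyl group on C6, and C3 is a methylene carbon bonded to O7. The step drawn here, read from left to right, is a Claisen-type [3,3]-sigmatropic rearrangement of an allyl vinyl or allyl aryl ether, sulfide or amine. The reactant is an open-chain ether: O7 links C4, one end of the double bond C8-C4, to C3, and C3 carries C2 of the other double bond, C2-C6. Both double bonds are drawn trans. The product is a ketone and an aldehyde in one molecule: C8 carries the acetyl group, the aldehyde carbon C4 and C6, and C6 carries the methyl group and a vinyl group made of C2 and C3. C8-C6 forms and O7-C3 breaks. C4-O7 rises to a double bond, the carbonyl of the aldehyde, and C3-C2 rises to a double bond at the vinyl end. C8-C4 drops to a single bond, and C2-C6 drops to a single bond. C8 and C6 are drawn as stereocentres in the product, each bearing one hydrogen. The geometries are those optimised in the gas phase, and a solvent model enters by single-point energies on them; as its zero a barrier has the reactant at its lowest located minimum; the barriers told here are electronic energies, all at B3LYP-D3(BJ)/def2-SVP. For this step the calculation gives a barrier of 30.0 kcal/mol in the gas phase and of 28.9 kcal/mol in a conductor-like polarizable continuum model of toluene, a shift of -1.1 kcal/mol with the change of medium. Across the 2,229 steps counted in this class, the same change of medium shifts the barrier by -0.6 kcal/mol in the median, and by -1.1 kcal/mol to -0.1 kcal/mol in eight of ten; this step, itself counted, lies at the lower edge of that span. Should a further step of the class come up, to get the barrier in the conductor-like model of toluene, take 0.6 kcal/mol off the one in the gas phase, the margin being 0.5 kcal/mol, the farthest that the span runs from its median; what the margin covers is the shift's spread among the counted steps, not a model's error; the margin of this class is larger than half of its median shift (0.5 kcal/mol against 0.6 kcal/mol): in eight of ten counted steps the barrier shifts the same way, by -1.1 kcal/mol at one end and -0.1 kcal/mol at the other. Worked through for this step, 30.0 kcal/mol less 0.6 kcal/mol equals 29.4 kcal/mol; the calculation in the conductor-like model of toluene gives 28.9 kcal/mol, so that 0.5 kcal/mol lies between the two, inside the margin; without the 0.6 kcal/mol of the rule the gap is 1.1 kcal/mol. This step's numbers are for its boat transition state, which lies above the chair.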